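`C/[C:2](O)=[N:8]\[C:4](N)=[CH:3]\C`

A: Start with the ring in which the bonds change: C2, N8, C4 and C3, a ring of four reacting atoms at the saddle point. The open chain is `C/[C:2](O)=[N:8]\[C:4](N)=[CH:3]\C`, and C2 and C3 are its two ends.

B: What hangs on those ends?

A: C2 carries a methyl group and a hydroxyl group. C3 carries a methyl group and one hydrogen. C4, between N8 and C3, carries the amino group.

B: And which bonds change as drawn?

A: C2-C3 forms. C4-C3 drops to a single bond, C4-N8 rises to a double bond, and C2-N8 drops to a single bond. The product is `C[C:2]1(O)[N:8]=[C:4](N)[CH:3]1C`, a four-membered ring holding one nitrogen, with the hydroxyl group still on C2.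

B: One new bond, then, and three that change their order. Where were the geometries found?

A: The saddle point and the minima on both sides were optimised at B3LYP-D3(BJ)/def2-SVP; the other two levels are single points on those structures.

B: So the questions are these. How high is the barrier at the level of the geometries? What does each of the other two levels give for it? Before any number, state your convention.

A: Here it is: barriers are counted from the minimum at the reactant end of the path; unless something else is named they are given in electronic energy, in the gas phase, at B3LYP-D3(BJ)/def2-SVP.

B: Then the barriers, one level after another.

A: For the closure of the chain, with the saddle point and the minima on both sides kept as optimised at B3LYP-D3(BJ)/def2-SVP, the barrier in electronic energy above the minimum at the reactant end of the path in the gas phase comes to 31.5 kcal/mol at B3LYP-D3(BJ)/def2-SVP, 33.1 kcal/mol at M06-2X/def2-TZVP and 31.3 kcal/mol at ωB97M-V/def2-TZVP.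

B: And the energy between the two ends of the path?

A: At the level of the geometries the calculation finds a reaction energy of 10.0 kcal/mol in electronic energy between the minima at the two ends of the path at B3LYP-D3(BJ)/def2-SVP in the gas phase. The next level yields a reaction energy of 7.3 kcal/mol in electronic energy between the minima at the two ends of the path at M06-2X/def2-TZVP//B3LYP-D3(BJ)/def2-SVP in the gas phase. The third comes out with a reaction energy of 5.1 kcal/mol in electronic energy between the minima at the two ends of the path at ωB97M-V/def2-TZVP//B3LYP-D3(BJ)/def2-SVP in the gas phase.

B: Now the shifts of the barrier against the level of the geometries, in the same order.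

A: For the second level, going from B3LYP-D3(BJ)/def2-SVP to M06-2X/def2-TZVP//B3LYP-D3(BJ)/def2-SVP, in electronic energy in the gas phase, raises the barrier, counted from the minimum at the reactant end of the path, by 1.6 kcal/mol.

B: And for the third?

A: There, going from B3LYP-D3(BJ)/def2-SVP to ωB97M-V/def2-TZVP//B3LYP-D3(BJ)/def2-SVP, in electronic energy in the gas phase, moves the barrier, counted from the minimum at the reactant end of the path, by 0.2 kcal/mol, which counts as about the same.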